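`O=[S@:9]1[O:5][CH2:6][CH:4]=[CH:8][C@H:1]1c1cccc(Cl)c1`

Start with a ring of six atoms, the reacting atoms at the transition state: S9, O5, C6, C4, C8 and C1. Here is the reaction as drawn: `O=[S@:9]1[O:5][CH2:6][CH:4]=[CH:8][C@H:1]1c1cccc(Cl)c1>>O=[S:9]=[O:5].Clc1cccc(/[CH:1]=[CH:8]/[CH:4]=[CH2:6])c1`. As drawn, from left to right, this step is a retro-hetero-Diels-Alder loss of sulfur dioxide from a sultine to a diene. What can you read off the structures? Two bonds break: C1-S9 and C6-O5. The ring opens at both of these, and its atoms leave as two molecules. In the same step, C1-C8 rises to a double bond, C4-C6 rises to a double bond, and O5-S9 rises to a double bond. C8-C4 drops to a single bond. The shape at the transition state is endo.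

So how high is the barrier? And is it one number, or several? What happens to it when you change the kind of energy, or the starting point of the count? Let us take these in turn. The level is ωB97M-V/def2-TZVP//B3LYP-D3(BJ)/def2-SVP in the gas phase and the energies are given in electronic energy, unless something else is named; a barrier is counted from the reactant at its lowest located minimum. For the bare electronic energy, the calculation gives a 23.8 kcal/mol barrier in electronic energy above the reactant at its lowest located minimum at ωB97M-V/def2-TZVP//B3LYP-D3(BJ)/def2-SVP in the gas phase.

Now walk through the kinds of energy. With zero-point energy included, you have a 22.0 kcal/mol barrier in electronic energy with zero-point energy above the reactant at its lowest located minimum at ωB97M-V/def2-TZVP//B3LYP-D3(BJ)/def2-SVP in the gas phase. The next kind is enthalpy, and there you have a 22.3 kcal/mol barrier in enthalpy above the reactant at its lowest located minimum at ωB97M-V/def2-TZVP//B3LYP-D3(BJ)/def2-SVP in the gas phase. And free energy? The step has a 21.6 kcal/mol barrier in free energy (harmonic, 1 atm) above the reactant at its lowest located minimum at ωB97M-V/def2-TZVP//B3LYP-D3(BJ)/def2-SVP in the gas phase. Seen as a shift, going from electronic energy to free energy (harmonic, 1 atm) at B3LYP-D3(BJ)/def2-SVP in the gas phase lowers the barrier, counted from the reactant at its lowest located minimum, by 2.2 kcal/mol.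

What about the soft vibrations? The treatment of low modes after Grimme gives each vibration an entropy between that of a harmonic oscillator and that of a free rotor, closer to the rotor the softer the vibration, while zero-point energy and enthalpy stay harmonic. With that treatment you find a 21.7 kcal/mol barrier in free energy (low modes after Grimme, 1 atm) above the reactant at its lowest located minimum at ωB97M-V/def2-TZVP//B3LYP-D3(BJ)/def2-SVP in the gas phase. What does the standard state do? The harmonic treatment now comes to a 21.6 kcal/mol barrier in free energy (harmonic, 1 M) above the reactant at its lowest located minimum at ωB97M-V/def2-TZVP//B3LYP-D3(BJ)/def2-SVP in the gas phase. The treatment after Grimme stands at a 21.7 kcal/mol barrier in free energy (low modes after Grimme, 1 M) above the reactant at its lowest located minimum at ωB97M-V/def2-TZVP//B3LYP-D3(BJ)/def2-SVP in the gas phase.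

From where is the barrier counted? The left side of the reaction holds one molecule, and every barrier so far shares the zero named above. The end of the path offers a starting point of its own, and from there you get a 23.9 kcal/mol barrier in electronic energy above the minimum at the reactant end of the path at ωB97M-V/def2-TZVP//B3LYP-D3(BJ)/def2-SVP in the gas phase.

Where does the step lead? The calculation has a reaction energy in electronic energy between the minima at the two ends of the path at B3LYP-D3(BJ)/def2-SVP in the gas phase that comes to 6.0 kcal/mol. It also has a reaction energy in electronic energy between the minima at the two ends of the path at ωB97M-V/def2-TZVP//B3LYP-D3(BJ)/def2-SVP in the gas phase that comes to 3.8 kcal/mol.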